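Which bonds change in the step `CO[C:2](=O)[CH-:1][N+:8](C)(C)[CH2:6][C:3](F)=[CH2:4]>>CO[C:2](=O)[C@H:1]([CH2:4][C:3](F)=[CH2:6])[N:8](C)C`, what barrier does it have in two kinds of calculation, and what is to be allowed for on a next step of its class?

The bond C4-C1 has to form and the bond C6-N8 has to break. The step drawn here, read from left to right, is a [2,3]-sigmatropic rearrangement of an allylic sulfonium or ammonium ylide.

The reactant is a single molecule with formal charges on two neighbouring atoms. N8 carries the positive charge and bears two methyl groups, C6 and C1. C1 carries the negative charge and bears one hydrogen, N8 and C2, the carbonyl carbon of a methyl ester. C6 is a methylene group that links N8 to C3. C3 bears a fluorine atom and stands in a double bond to C4, a terminal methylene end. The reacting atoms form a chain that runs C1, N8, C6, C3, C4, and the two atoms at its ends are those that join. Within that chain, C4-C3 drops to a single bond and C3-C6 rises to a double bond. The two methyl groups on N8 and the methoxy group of the ester keep their bonds as drawn.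

The product is a neutral tertiary amine. C1 now bears hydrogen, the ester group, N8 and C4, and it is drawn as a stereocentre with one defined configuration. N8 bears two methyl groups and C1, and both formal charges are gone. C6 is now a terminal methylene end on C3, which still bears the fluorine atom, and C4 is the methylene group between C3 and C1.

Gas phase, electronic energies, barriers from the reactant at its lowest located minimum; the geometries come from B3LYP-D3(BJ)/def2-SVP. This step's barrier is 10.4 kcal/mol at B3LYP/def2-SVP and 10.5 kcal/mol at B3LYP-D3(BJ)/def2-SVP: it moves by +0.1 kcal/mol. Its class, 31 steps computed alike, has a median of -0.6 kcal/mol for that change, with eight of ten from -1.5 kcal/mol to +0.1 kcal/mol: this step lies at the upper edge of that span. A next step of this class computed alike: its barrier at B3LYP/def2-SVP plus the class's median, give or take 0.9 kcal/mol, is what to expect at B3LYP-D3(BJ)/def2-SVP: it held in eight of ten or more of these steps. For this step the sum is 9.8 kcal/mol and the barrier at B3LYP-D3(BJ)/def2-SVP 10.5 kcal/mol: 0.7 kcal/mol apart, within the allowance; taken as it is, the barrier at B3LYP/def2-SVP misses that at B3LYP-D3(BJ)/def2-SVP by 0.1 kcal/mol; this step is one of the 31 steps counted.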